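`c1cc[c:4]([O:1]/[CH:9]=[N:5]/C2CC2)cc1>>c1cc[c:4]([N:5](C2CC2)[CH:9]=[O:1])cc1`

`Fc1ccccc1/[N:5]=[CH:9]/[O:1][c:4]1ccccc1>>Fc1ccccc1[N:5]([CH:9]=[O:1])[c:4]1ccccc1`

The two reactions shown share their class: either one, taken from left to right as drawn, is a Chapman rearrangement.

One group separates the two structures: the substituent on N5 is a cyclopropyl ring in the cyclopropyl member and a 2-fluorophenyl ring in the 2-fluorophenyl member. The left-hand side of each reaction is a single molecule. Its phenyl ring is attached through C4 to O1, O1 is bonded to C9, a carbon bearing one hydrogen, and C9 is joined to N5 by a double bond. The right-hand side is again a single molecule, a formamide, in which the phenyl ring is attached through C4 to N5 and C9 is joined to O1 by a double bond.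

In both reactions, the right-hand side has the bond C4-N5, which is absent on the left-hand side, and the bond C4-O1 is gone. O1-C9 rises to a double bond, and C9-N5 drops to a single bond.

The changed group stands on N5, an atom whose bonds change, on both sides. On the left-hand side, N5 is bonded to this group and C9; on the right-hand side, it is bonded to this group, C9 and C4. In the cyclopropyl member, a carbon of the three-membered ring is the atom bonded to N5. In the 2-fluorophenyl member, a carbon of the benzene ring is bonded to N5, and the fluorine atom stands on the neighbouring ring carbon.

Which member has the lower, that is the more negative, reaction energy is said only for differences above 1.0 kcal/mol; gas phase and electronic energy are common to the four reaction energies; at neither level is a structure relaxed again: reactants and products stand as optimised at B3LYP-D3(BJ)/def2-SVP; both reaction energies are defined alike: the difference between the reactant and the product, each at its lowest located minimum, with the left-hand side subtracted.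

For the reaction energy at B3LYP/def2-SVP the calculation returns -15.6 kcal/mol for the cyclopropyl member and -14.0 kcal/mol for the 2-fluorophenyl member: a difference of 1.6 kcal/mol, and the cyclopropyl member lies lower.

At B3LYP-D3(BJ)/def2-SVP the reaction energy of the cyclopropyl member is -18.7 kcal/mol and that of the 2-fluorophenyl member -17.3 kcal/mol; the two differ by 1.4 kcal/mol, with the cyclopropyl member the lower.

On paper, the 2-fluorophenyl member's reaction forwards and the cyclopropyl member's backwards add up to an exchange, whose energy is the 2-fluorophenyl member's reaction energy less the cyclopropyl member's.

The step from B3LYP/def2-SVP to B3LYP-D3(BJ)/def2-SVP changes the reaction energy of the cyclopropyl member by -3.1 kcal/mol and that of the 2-fluorophenyl member by -3.3 kcal/mol; with its sign, the difference is +1.6 kcal/mol before and +1.4 kcal/mol after the change, 0.2 kcal/mol apart.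

For 178 counted pairs from 132 reactions of the class, one reaction energy shifts by 2.3 kcal/mol and a pair's difference by 0.4 kcal/mol (median sizes); in eight pairs out of ten the difference changes by 1.4 kcal/mol at most; of 90 pairs with a lower member at B3LYP/def2-SVP, that member is still the lower at B3LYP-D3(BJ)/def2-SVP in 56, the other one in none, and the call is too close in 34; this pair is one of the pairs counted for the class.

In the case of one more pair from this class, take the difference at B3LYP-D3(BJ)/def2-SVP to be its value at B3LYP/def2-SVP: within 1.4 kcal/mol of that value eight times out of ten; the ranking is kept in 56 of 90 ranked pairs; for a single reaction energy the median shift is 2.3 kcal/mol: at least twice a difference's 0.4 kcal/mol; the accuracy of either level is not what these counts test.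

The rule, applied to this pair, misses by 0.2 kcal/mol, within the 1.4 kcal/mol allowed; and the cyclopropyl member keeps the lower reaction energy from B3LYP/def2-SVP to B3LYP-D3(BJ)/def2-SVP.

How often such an estimate holds was counted on some computed cases of the class; for further cases it may hold less often.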